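Given `CS[C:5]1=[CH:3][C@H:4]2[CH:10]=[CH:6][C@:2]1(C)[C:7](=O)[O:1]2>>CS[c:5]1[c:2](C)[cH:6][cH:10][cH:4][cH:3]1.O=[C:7]=[O:1]`, the forecaster thought that the bridge of C7 and O1 would leave whole as carbon dioxide, while the six ring carbons would become an aromatic ring. The step drawn here, read from left to right, is a retro-Diels-Alder loss of carbon dioxide from the bicyclic adduct of a 2-pyrone and an alkyne.

Read from the structures, the reactant is a bicycle with C2 and C4 as its two bridgeheads. C2 carries the methyl group and is bonded to C7, the carbonyl carbon. C4 carries a hydrogen and is bonded to O1, the oxygen of the bridge. The methylthio group stands on C5, which is bonded to C2 and to C3. C6 is bonded to C2 and to C10, and C10 is bonded to C4. Double bonds join C5 to C3 and C6 to C10, and C3, C6 and C10 each carry one hydrogen. Two bonds break in the step, C2-C7 and C4-O1. The six carbons C2, C3, C4, C5, C6 and C10 remain as the ring of `CSc1ccccc1C`, where the methyl and methylthio groups stand on neighbouring carbons. C7 leaves with both its oxygens as `O=C=O`.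

The forecaster reasoned that loss of the bicycle, release of a very stable small molecule and gain of the aromatic ring would give a very large driving force. A step of that kind should have its transition state before the midpoint of the bond stretching. The forecaster also argued that both bonds would have to be substantially broken for the stabilisation of the new ring to appear. The forecaster concluded that the transition state would be central. The forecaster pictured C2-C7 and C4-O1 as stretched to match, with the carbon-oxygen bond the longer of the two. The forecaster judged that the barrier would be moderate.

The calculation locates a saddle point with a single imaginary frequency of 535i cm-1. The geometry can now be taken one breaking bond at a time, beginning with the carbon-carbon bond. The optimised reactant has C2-C7 measuring 1.56 Å at the reactant end of the path. The saddle point has C2-C7 measuring 1.75 Å at the transition state. The forecast of 2.15 Å for C2-C7 was 0.40 Å too long.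

The carbon-oxygen bond is the next to examine. The reactant has C4-O1 measuring 1.47 Å at the reactant end of the path, and the saddle point has C4-O1 measuring 1.93 Å at the transition state. The forecast of 2.20 Å for C4-O1 was 0.27 Å too long.

How far have the bonds come at that point? For this question, by bond order is meant the Wiberg bond order in the IAO basis, by charge the IAO charge, at B3LYP-D3(BJ)/def2-SVP. Of the two breaking bonds, the bond order of C2-C7 at the transition state, 0.65, is larger than that of C4-O1, 0.44. Within the ring, the saddle point has a bond order of 1.75 for C6-C10 at the transition state, a bond order of 1.59 for C5-C3 and a bond order of 1.20 for C4-C3. The departing unit shows a bond order of 1.40 for O1-C7. The imaginary mode can be read in the same terms. Of the stretching of the two breaking bonds in the imaginary mode, C4-O1 makes up 59%. Along the path the bonds change in one stage, and C4-O1 is further along than C2-C7 at the transition state. C2-C7 has made 26% of its change in bond order at the transition state, and C4-O1 has made 50% of its change in bond order. On average the two breaking bonds stand at 38% of their change in bond order, with a synchronicity of 0.69 at the transition state. The blind forecast that the transition state would be central does not hold: this is an early transition state.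

The atoms of the departing bridge can also be followed along the path. O1 carries a charge of -0.33 e on O1 at the reactant end of the path and a charge of -0.40 e on O1 at the transition state. C7 carries a charge of 0.51 e on C7 at the reactant end of the path and a charge of 0.51 e on C7 at the transition state.

Now the energy. For everything that comes below, unless something else is named, an energy here is an electronic energy at ωB97M-V/def2-TZVP on geometries from B3LYP-D3(BJ)/def2-SVP in the gas phase, and a barrier is counted from the minimum at the reactant end of the path. The step carries a -46.2 kcal/mol reaction energy in electronic energy between the minima at the two ends of the path at ωB97M-V/def2-TZVP//B3LYP-D3(BJ)/def2-SVP in the gas phase. The surroundings of the molecule are the next matter. Going from the gas phase to a conductor-like polarizable continuum model of acetonitrile at B3LYP-D3(BJ)/def2-SVP, in electronic energy, lowers the barrier, counted from the reactant at its lowest located minimum, by 1.6 kcal/mol. Likewise, going from the gas phase to a conductor-like polarizable continuum model of toluene at B3LYP-D3(BJ)/def2-SVP, in electronic energy, moves the barrier, counted from the reactant at its lowest located minimum, by 0.8 kcal/mol, which counts as about the same. The last question is how high the barrier stands. With the saddle point and the minima on both sides kept as optimised at B3LYP-D3(BJ)/def2-SVP, the barrier in electronic energy above the minimum at the reactant end of the path in the gas phase comes to 13.1 kcal/mol at B3LYP-D3(BJ)/def2-SVP, 11.5 kcal/mol at B3LYP-D3(BJ)/def2-TZVP, 16.7 kcal/mol at PBE0-D3(BJ)/def2-SVP, 16.6 kcal/mol at ωB97X-D/6-311+G(d,p) and 18.3 kcal/mol at ωB97M-V/def2-TZVP. The blind forecast of 27.0 kcal/mol for the barrier in electronic energy above the minimum at the reactant end of the path at ωB97M-V/def2-TZVP//B3LYP-D3(BJ)/def2-SVP in the gas phase was 8.7 kcal/mol too high.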